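Question: how does `CC(=O)C(N)(O)O` fall apart into `N=C(O)O` and `CC=O` in one step, what does the saddle point look like, and how high is the barrier?

Read the labelled reaction `C[C:1](=O)[C:7](O)(O)[NH2:8]>>O[C:7](O)=[NH:8].C[CH:1]=O`. C7 bears two hydroxyl groups, the amino nitrogen N8 and the carbon C1. C1 is the carbonyl carbon of an acetyl group: it carries a methyl group and a doubly bonded oxygen. H8 is one of the hydrogens on N8. Comparing the two sides, C7-C1 breaks, N8-H8 breaks and C1-H8 forms. In the product that keeps the two hydroxyl groups, C7-N8 rises to a double bond. The carbonyl oxygen on C1 is the aldehyde oxygen of the second product. The reacting atoms C1, C7, N8 and H8 make a ring of four atoms at the transition state.

What would one expect from the structures alone? The forecaster reasoned that a four-membered hydrogen transfer forces an awkward approach of H8 to C1, with poor overlap at the carbonyl carbon, and that this should make the step costly. The forecaster argued that the two hydroxyl groups would stabilise C7 as it becomes the imine carbon, and that the carbonyl group would accept the incoming hydrogen readily. It reasoned that these two helps should keep the barrier under that of an unassisted carbon-carbon fragmentation. On geometry, the forecaster pictured the carbon-carbon bond as considerably stretched, since its cleavage was thought to create the electron demand that pulls the hydrogen over. The nitrogen-hydrogen bond was expected to be lengthened, with the hydrogen still closer to nitrogen than to carbon. The forecaster judged that the carbon-carbon cleavage would be the further advanced of the two breaking bonds, because it thought C7 eager to flatten and release C1.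

Now the saddle point itself. The calculation gives 1.25 Å for C1-H8 and 1.51 Å for N8-H8 and 1.73 Å for C7-C1 at the transition state. The forecast that the hydrogen would still be closer to nitrogen than to carbon does not hold. On the breaking bond to hydrogen: the forecast of 1.35 Å for N8-H8 is 0.16 Å shorter than the calculated value. On the breaking carbon-carbon bond: the forecast of 2.05 Å for C7-C1 is 0.32 Å longer than the calculated value.

How far has each bond come? A word on definitions: charges are IAO charges and bond orders are Wiberg bond orders in the IAO basis, at B3LYP-D3(BJ)/def2-SVP on the data set's geometries. For the two breaking bonds, N8-H8 stands at 69% of its change in bond order at the transition state, and C7-C1 stands at 31% of its change in bond order. The bond orders say it directly: the bond order of C7-C1 at the transition state, 0.61, is larger than that of N8-H8, 0.29. On these two bonds: the blind forecast that C7-C1 would be further along than N8-H8 at the transition state does not hold: N8-H8 is further along than C7-C1 at the transition state. For the forming bond, C1-H8 stands at 61% of its change in bond order at the transition state, and C1-H8 is further along than C7-C1 at the transition state. The bond between C7 and N8 is described by a bond order of 1.12 for C7-N8 at the transition state. Where does the saddle point stand between the two sides? The calculation finds that the three forming and breaking bonds have made 54% of their change in bond order on average, and the transition state is central.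

Is H8 a hydride or a proton in this picture? The calculation puts 0.16 e on H8 at the transition state, next to -0.34 e on N8. The two carbons of the breaking bond carry 0.44 e on C7 and 0.20 e on C1.

Only now the energies. For what follows, the level is B3LYP-D3/TZVP in the gas phase and the energies are given in electronic energy, unless something else is named; a barrier is counted from the reactant as the data set optimised it on its own. The RGD1 data set gives the energies, at B3LYP-D3/TZVP; ours, on the set's geometries, are the bond orders and charges, at B3LYP-D3(BJ)/def2-SVP; the set assigned the saddle point to this reaction with a trained classifier, and it reports no path followed from it at a DFT level. The calculation gives a barrier of 91.1 kcal/mol in electronic energy at B3LYP-D3/TZVP in the gas phase (above the reactant as the data set optimised it on its own). On the height of the barrier: the blind forecast of 40.0 kcal/mol for the barrier in electronic energy at B3LYP-D3/TZVP in the gas phase (above the reactant as the data set optimised it on its own) lies 51.1 kcal/mol under the calculated value. Comparing the two sides, the calculation gives a 22.0 kcal/mol reaction energy in electronic energy at B3LYP-D3/TZVP in the gas phase (between the molecules of the two sides, each as the data set optimised it on its own). For the way back, from the two products to the reactant, it gives a 69.1 kcal/mol reverse barrier in electronic energy at B3LYP-D3/TZVP in the gas phase (above the separate products, each as the data set optimised it on its own).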